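At the reactant end of the path the molecule is `C1N[C@H]1[C@H]1CN1`: two three-membered rings, each made of two carbons and one nitrogen, joined through a bond between one ring carbon of each. With labels on the atoms that react it is written `C1N[C@H]1[C@@H]1[NH:4][CH2:3]1`. All the action is in one of the rings. N4 is its nitrogen and carries one hydrogen. C3 is the methylene carbon next to it, and H3 is one of the hydrogens on C3. The other ring is drawn the same on both sides of the arrow.

The product is `C1N[C@H]1[C@@H]1[NH2+:4][CH-:3]1`. The former H3 now sits on N4, which carries two hydrogens and a formal positive charge, while C3 keeps one hydrogen and takes a formal negative charge. Two bonds are involved. C3-H3 breaks. N4-H3 forms. C3 and N4 are direct neighbours in the ring, so the hydrogen hops from one atom to the next one, and the three reacting atoms make a ring of three at the transition state.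

For someone who wants to know whether this hop is a realistic event, the questions are plain. How high is the top of the path? Where along the hop does the top come? Where does H3 stand between its two partners at that point? And how does the energy look near the product end, where the charges drawn on N4 and C3 are in place?

Two conventions come before any number. On the energies, the level is B3LYP-D3(BJ)/def2-SVP in the gas phase and the energies are given in electronic energy, unless something else is named; a barrier is counted from the minimum at the reactant end of the path. On the bonds, by bond order is meant the Wiberg bond order in the IAO basis, by charge the IAO charge.

Now follow H3 as it travels from carbon to nitrogen. The calculation finds that the path runs in one stage. The place to look is the top, with an eye on both distances from H3 and on the two bond orders. The calculation gives that at 51% of the stretch of the path in which the bonds change the electronic energy at B3LYP-D3(BJ)/def2-SVP in the gas phase is 67.4 kcal/mol above the minimum at the reactant end of the path, with N4-H3 at 1.17 Å (bond order 0.52), C3-H3 at 1.39 Å (0.38). On the location of the top, judged by how far the bond changes have come, the transition state is central.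

The height of the climb is the figure a chemist asks for. For the path itself the calculation gives a barrier of 67.4 kcal/mol in electronic energy above the minimum at the reactant end of the path at B3LYP-D3(BJ)/def2-SVP in the gas phase. Recomputing the energies on the same geometries gives a barrier of 66.5 kcal/mol in electronic energy above the minimum at the reactant end of the path at ωB97M-V/def2-TZVP//B3LYP-D3(BJ)/def2-SVP in the gas phase.

What remains is the far side of the top. There the thing to watch is the gap between C3 and H3, the length of the new bond at N4, and the energy that goes with the charged product ring. Close to the product end, the calculation gives that at 94% of the stretch of the path in which the bonds change the electronic energy at B3LYP-D3(BJ)/def2-SVP in the gas phase is 62.7 kcal/mol above the minimum at the reactant end of the path, with N4-H3 at 1.04 Å (bond order 0.83), C3-H3 at 1.85 Å (0.07).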